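The question is which bonds change, and between which labelled atoms, in the reaction `N[C@@:8]1([C:7](=O)O)[CH2:4][C@H:1]1N>>N/[C:8]([CH2:4][C:7](=O)O)=[CH:1]\N`. An amino group sits on C1 and a second one on C8, which also carries the carboxylic acid group through its carbon C7; C1 carries one hydrogen, and C4, the neighbour of both, is a methylene carbon. The reactant is a cyclopropane, its three-membered ring made of C1, C4 and C8. In this step a carbon-carbon bond forms, two carbon-carbon bonds break and a carbon-carbon single bond becomes a double bond; the steps of its class, steps that start from one molecule, taken from two public data sets and computed anew, all share this pattern of bonds between the same elements. The sorting looks at the changing bonds and at which of them share an atom, at nothing beyond in the molecule; the members hold up to 10 non-hydrogen atoms.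

The reacting atoms are the three ring carbons and the carboxyl carbon C7 outside the ring. The bond C8-C7 breaks and a new bond C4-C7 forms, and the carboxylic acid group changes its carbon. C1-C4 breaks, which opens the three-membered ring, and C8-C1 rises to a double bond. At the saddle point these reacting atoms form a ring of four atoms. What is new in the product is an open chain of C1, C8, C4 and C7: C1 and C8 each bear an amino group on the new double bond, and C4 stands between C8 and the carboxylic acid group.

In this class one molecule passes through the saddle point; level, geometries and harmonic frequencies: B3LYP-D3(BJ)/def2-SVP; an ideal gas, 298.15 K, 1 atm; barriers count from the minimum at the reactant end of the path. Zero-point energy, thermal enthalpy and entropy all change on the way up; the first two changes, and minus the temperature times the third, make the electronic barrier a free energy of activation. This step's barrier goes from 64.6 kcal/mol in electronic energy to 61.5 kcal/mol in free energy: by -3.1 kcal/mol. One molecule keeps its translation and nearly all its rotation: the entropy term alone comes to -0.3 kcal/mol. -2.1 kcal/mol is the median correction over 406 of the class's steps, and -3.5 kcal/mol to -1.0 kcal/mol holds four in five of them; the step told here lies inside that range. To estimate a further step of this class, take 2.1 kcal/mol off its electronic barrier and expect to be within 1.4 kcal/mol, as for at least four in five counted steps. What the median correction gives here, 62.5 kcal/mol, misses the computed 61.5 kcal/mol by 1.0 kcal/mol: inside the margin.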